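Reading the drawing first, `c1ccc([C:4]#[N+:5][S-:1])cc1.CS[C:7]#[CH:8]>>CS[c:7]1[c:4](-c2ccccc2)[n:5][s:1][cH:8]1`: the phenyl group sits on C4, C4 is triple-bonded to N5, and N5 carries S1; on the alkyne, the methylthio group sits on C7 and C8 carries a hydrogen. As drawn, from left to right, this step is a 1,3-dipolar cycloaddition of a nitrile sulfide to an alkyne. Two bonds form: C4-C7 and S1-C8. The product is a five-membered ring with the phenyl group and the methylthio group on neighbouring carbons, and with sulfur and nitrogen next to each other.

Before any numbers, the forecast. The forecaster reasoned that the large, diffuse sulfur orbitals would let bonding start at long distance, and that this should keep the activation energy down. It thought the phenyl group on C4 would stabilize the dipole by conjugation and slow things slightly. The forecaster expected a release of energy on the way to the product. It reasoned that the unstable dipole and the alkyne pi bond would both be consumed. It argued that two sigma bonds would replace two pi bonds and that the new ring would add conjugation with the phenyl group.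

Now for numbers, and a note to self on conventions: unless the sentence names something else, read every energy as electronic energy at ωB97M-V/def2-TZVP on geometries from B3LYP-D3(BJ)/def2-SVP in the gas phase and every barrier as measured from the separated molecules. The calculation finds a barrier that comes to 9.4 kcal/mol in electronic energy above the separated molecules at ωB97M-V/def2-TZVP//B3LYP-D3(BJ)/def2-SVP in the gas phase. The blind forecast of 9.0 kcal/mol for the barrier in electronic energy above the separated molecules at ωB97M-V/def2-TZVP//B3LYP-D3(BJ)/def2-SVP in the gas phase came out 0.4 kcal/mol too low, which counts as a hit.

Next, one kind of energy at a time. With zero-point energy included, the step shows a barrier that comes to 9.7 kcal/mol in electronic energy with zero-point energy above the separated molecules at ωB97M-V/def2-TZVP//B3LYP-D3(BJ)/def2-SVP in the gas phase. Enthalpy comes next, with a barrier that comes to 9.6 kcal/mol in enthalpy above the separated molecules at ωB97M-V/def2-TZVP//B3LYP-D3(BJ)/def2-SVP in the gas phase. Going over to free energy gives a barrier that comes to 20.6 kcal/mol in free energy (harmonic, 1 atm) above the separated molecules at ωB97M-V/def2-TZVP//B3LYP-D3(BJ)/def2-SVP in the gas phase.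

Remember what Grimme's treatment of low modes does: each vibration gets an entropy between that of a harmonic oscillator and that of a free rotor, closer to the rotor the softer the vibration, while zero-point energy and enthalpy stay harmonic. With that treatment the step has a barrier that comes to 22.0 kcal/mol in free energy (low modes after Grimme, 1 atm) above the separated molecules at ωB97M-V/def2-TZVP//B3LYP-D3(BJ)/def2-SVP in the gas phase.

The standard state is the last switch to flip. The harmonic treatment then yields a barrier that comes to 18.7 kcal/mol in free energy (harmonic, 1 M) above the separated molecules at ωB97M-V/def2-TZVP//B3LYP-D3(BJ)/def2-SVP in the gas phase. Grimme's treatment yields a barrier that comes to 20.1 kcal/mol in free energy (low modes after Grimme, 1 M) above the separated molecules at ωB97M-V/def2-TZVP//B3LYP-D3(BJ)/def2-SVP in the gas phase.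

As for the level of theory, keeping the structures of the saddle point and of the minima on both sides as B3LYP-D3(BJ)/def2-SVP gave them, the barrier in electronic energy above the separated molecules in the gas phase is 6.0 kcal/mol at B3LYP-D3(BJ)/def2-SVP, 10.5 kcal/mol at M06-2X/6-311+G(d,p), 10.4 kcal/mol at M06-2X/6-31G(d) and 9.4 kcal/mol at ωB97M-V/def2-TZVP. Now the shifts against the geometry's own level. With B3LYP-D3(BJ)/def2-SVP as the reference, M06-2X/6-311+G(d,p)//B3LYP-D3(BJ)/def2-SVP gives a barrier, counted from the separated molecules, that is 4.5 kcal/mol higher, in electronic energy in the gas phase. On the same footing, with B3LYP-D3(BJ)/def2-SVP as the reference, M06-2X/6-31G(d)//B3LYP-D3(BJ)/def2-SVP gives a barrier, counted from the separated molecules, that is 4.4 kcal/mol higher, in electronic energy in the gas phase.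

Last, where the step leads. The path ends with a -78.8 kcal/mol reaction energy in electronic energy between the minima at the two ends of the path at ωB97M-V/def2-TZVP//B3LYP-D3(BJ)/def2-SVP in the gas phase. The geometry's own level has a -71.3 kcal/mol reaction energy in electronic energy between the minima at the two ends of the path at B3LYP-D3(BJ)/def2-SVP in the gas phase. The separate molecules give a -84.7 kcal/mol reaction energy in electronic energy between the separate, relaxed molecules of the two sides at ωB97M-V/def2-TZVP//B3LYP-D3(BJ)/def2-SVP in the gas phase. The blind forecast of -62.0 kcal/mol for the reaction energy in electronic energy between the separate, relaxed molecules of the two sides at ωB97M-V/def2-TZVP//B3LYP-D3(BJ)/def2-SVP in the gas phase came out 22.7 kcal/mol too high.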